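`COC(=O)[N:6]=[N+:4]=[N-:3].COC[CH:1]=[C:9](C)C`

What does exchanging the methoxymethyl group on C1 for a trifluoroacetyl group do to the barrier of this ring closure and to its transition state?

Start from the structures. The methoxymethyl member runs as `COC(=O)[N:6]=[N+:4]=[N-:3].COC[CH:1]=[C:9](C)C>>COC[C@H:1]1[N:6](C(=O)OC)[N:4]=[N:3][C:9]1(C)C`. The trifluoroacetyl member keeps the same partner, `COC(=O)[N:6]=[N+:4]=[N-:3]`, takes `C[C:9](C)=[CH:1]C(=O)C(F)(F)F` as its alkene and ends in `COC(=O)[N:6]1[N:4]=[N:3][C:9](C)(C)[C@H:1]1C(=O)C(F)(F)F`. In each case N6 of the nitrogen chain bonds to C1, N3 bonds to C9, and a five-membered ring closes that holds C1, N6, N4, N3 and C9. Two bonds form, N6-C1 and N3-C9. The varied group is attached directly to C1, an atom that gains a bond; C9, its neighbour in the double bond, carries two methyl groups in both members.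

Three things are open. How high is the barrier in each member? What happens at the transition state to the new bond at C1, and what to the one at C9? Where does each step end?

Throughout, unless something else is named, barriers are counted from the separated molecules and given in electronic energy, in the gas phase, at ωB97M-V/def2-TZVP//B3LYP-D3(BJ)/def2-SVP. In the calculation, from the methoxymethyl member to the trifluoroacetyl member the barrier in electronic energy above the separated molecules at ωB97M-V/def2-TZVP//B3LYP-D3(BJ)/def2-SVP in the gas phase goes up by 4.3 kcal/mol, from 19.2 kcal/mol to 23.5 kcal/mol.

Now the transition states. The group stands on C1. The bond to ask about next is N6-C1. Comparing the two optimised structures, N6-C1 at the transition state of the trifluoroacetyl member, 2.13 Å, is shorter than that bond at the transition state of the methoxymethyl member, 2.20 Å. Then comes N3-C9 at the neighbouring atom, where N3-C9 at the transition state of the trifluoroacetyl member, 2.02 Å, is shorter than that bond at the transition state of the methoxymethyl member, 2.13 Å. Within each transition state the two new bonds can also be set side by side. N3-C9 at the transition state of the methoxymethyl member, 2.13 Å, is shorter than N6-C1, 2.20 Å, and N3-C9 at the transition state of the trifluoroacetyl member, 2.02 Å, is shorter than N6-C1, 2.13 Å.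

Distances are one measure, and the change in bond order is another. Bond orders are Wiberg bond orders in the IAO basis, at B3LYP-D3(BJ)/def2-SVP. How far has N6-C1 come along its change? In the calculation, the share of its change in bond order that N6-C1 has made at the transition state of the methoxymethyl member, 31%, and that at the transition state of the trifluoroacetyl member, 34%, are about the same. For N3-C9, the share of its change in bond order that N3-C9 has made at the transition state of the trifluoroacetyl member, 44%, is larger than that at the transition state of the methoxymethyl member, 36%. And where do the transition states lie on the path? The transition state is early in both members.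

Where does each step end? The reaction energy in electronic energy between the separate, relaxed molecules of the two sides at ωB97M-V/def2-TZVP//B3LYP-D3(BJ)/def2-SVP in the gas phase for the methoxymethyl member, -35.3 kcal/mol, is lower than that for the trifluoroacetyl member, -27.1 kcal/mol. For a reader who wants the barriers from the geometry calculation itself, the barrier in electronic energy above the separated molecules at B3LYP-D3(BJ)/def2-SVP in the gas phase for the trifluoroacetyl member, 15.2 kcal/mol, is higher than that for the methoxymethyl member, 10.9 kcal/mol.

And the N6-C1 distance at the transition state: does it go along with the barrier in this pair?

In this pair the lower barrier in electronic energy above the separated molecules at ωB97M-V/def2-TZVP//B3LYP-D3(BJ)/def2-SVP in the gas phase goes with the longer N6-C1 distance at the transition state.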